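Notes to self on the fragmentation of `C=C(C(C)=O)[C@H](C)O` into `C=C=CC` and `CC(=O)O`. What the forecaster could see: the drawn structures, the list of bonds that change, the level and the medium. What it could not see: any energy, any length, any bond order from the calculation.

Reading the drawing myself. The labelled reaction is `C=[C:6]([C:1](C)=O)[C@H:8](C)[OH:9]>>C=[C:6]=[CH:8]C.C[C:1](=O)[OH:9]`. C6 is the alkene carbon that carries both the acetyl carbon C1 and the carbinol carbon C8. O9 is the hydroxyl oxygen on C8. C1-O9 forms. C1-C6 breaks. C8-O9 breaks. C8-C6 rises to a double bond, which gives the allene. The reacting atoms C1, C6, C8 and O9 make a ring of four atoms at the transition state.

Now the forecast, retold. The forecaster pictured the acyl group passing from carbon to oxygen while the skeleton opens to the allene. It reasoned that C1 would welcome the incoming oxygen. It thought that the hydroxyl oxygen would be a weak nucleophile, since no base is there to take its proton. The forecaster argued that the four-centre arrangement would find no relief from the groups attached. It reasoned that cleaving two sigma bonds while making only one should demand a climb above that of ordinary pericyclic steps. For the geometry, the forecaster expected C1-C6 to be stretched a good way and expected C1-O9 to be still long. The forecaster judged bond making and bond breaking to be roughly balanced, so it expected the saddle point in the middle of the path.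

On to the computed saddle point, geometry first. The optimised structure has a single imaginary frequency of 555i cm-1. For the new bond, it shows a C1-O9 distance of 1.57 Å at the transition state, against a C1-O9 distance of 1.35 Å at the product end of the path. The blind forecast of 1.95 Å for C1-O9 at the transition state came out 0.38 Å too long. The carbon-carbon bond starts with a C1-C6 distance of 1.52 Å at the reactant end of the path and reaches a C1-C6 distance of 1.71 Å at the transition state. On that length: the forecast of 2.05 Å for C1-C6 came out 0.34 Å too long. The third bond goes from a C8-O9 distance of 1.43 Å at the reactant end of the path to a C8-O9 distance of 2.12 Å at the transition state.

How far has each bond come? A convention to note: the bond orders are of Wiberg's kind, in the IAO basis and the charges are IAO charges, at B3LYP-D3(BJ)/def2-SVP. By that count, C1-O9 stands at 63% of its change in bond order at the transition state, C1-C6 stands at 36% of its change in bond order and C8-O9 stands at 72% of its change in bond order. At the transition state, C1-C6 is less advanced than C1-O9, and at the transition state, C8-O9 is further along than C1-C6. As an overall figure, the three forming and breaking bonds have made 57% of their change in bond order on average at the transition state. Where the saddle point sits: the blind forecast that the transition state would be central holds: the saddle point is central.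

Energies come at the end. Convention for these: barriers are counted from the minimum at the reactant end of the path; unless something else is named they are given in electronic energy, in the gas phase, at ωB97M-V/def2-TZVP//B3LYP-D3(BJ)/def2-SVP. The products end lies at a 10.7 kcal/mol reaction energy in electronic energy between the minima at the two ends of the path at ωB97M-V/def2-TZVP//B3LYP-D3(BJ)/def2-SVP in the gas phase. Two other functionals for my own reference: the calculation has a 67.2 kcal/mol barrier in electronic energy above the minimum at the reactant end of the path at B3LYP-D3(BJ)/def2-SVP in the gas phase. Next to it stands a 73.5 kcal/mol barrier in electronic energy above the minimum at the reactant end of the path at M06-2X/def2-TZVP//B3LYP-D3(BJ)/def2-SVP in the gas phase. The reference value is a 70.9 kcal/mol barrier in electronic energy above the minimum at the reactant end of the path at ωB97M-V/def2-TZVP//B3LYP-D3(BJ)/def2-SVP in the gas phase. For the height of the climb, the blind forecast of 52.0 kcal/mol for the barrier in electronic energy above the minimum at the reactant end of the path at ωB97M-V/def2-TZVP//B3LYP-D3(BJ)/def2-SVP in the gas phase came out 18.9 kcal/mol too low.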